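The forecaster could see the structures, the bonds that change, the level and the medium; it could see no number of the calculation. The step as drawn is `C[N:5]([CH2:7][CH:3]=[CH2:1])[C:2](C(=O)C(F)(F)F)=[CH2:9]>>C/[N:5]=[C:2](/C(=O)C(F)(F)F)[CH2:9][CH2:1][CH:3]=[CH2:7]`.

What do the structures show? N5 carries a methyl group, the allyl chain C7, C3, C1 and the carbon C2. C2 carries the trifluoroacetyl group and stands doubly bonded to the methylene end C9. C9-C1 forms and N5-C7 breaks. C2-N5 rises to a double bond and C9-C2 drops to a single bond. C7-C3 rises to a double bond and C3-C1 drops to a single bond. The six atoms C1, C3, C7, N5, C2 and C9 make up the ring in which this happens.

The step drawn here, read from left to right, is a Claisen-type [3,3]-sigmatropic rearrangement of an allyl vinyl or allyl aryl ether, sulfide or amine.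

What would the trifluoroacetyl group do to the two bonds at the saddle point? The forecaster reasoned that this group would pull electron density out of the enamine and leave C9 a weaker nucleophile. It expected the forming C9-C1 bond to be rather long at the transition state for that reason. It pictured the breaking N5-C7 bond as already well stretched.

Where would the transition state stand between the two ends of the path? The forecaster thought that the same group would make the product imine conjugated with the carbonyl group. It expected a strongly downhill step that should pull the transition state back toward the reactant side. It judged bond breaking and bond making to be at about the same stage, and it concluded that the position would be central.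

How high would the climb be? The forecaster reasoned that a weaker nucleophile should raise the barrier somewhat. It expected the strongly downhill step to cap that barrier. It assumed that the nitrogen-carbon bond would have to be cleaved with no acid to assist, and it concluded that the barrier would sit at a value normal for a neutral shift of this sort.

What sits at the saddle point of the calculation? It is a structure with a single imaginary frequency of 232i cm-1, and the six reacting atoms lie in a chair there. The path runs in one stage. Of the stretching of the two forming and breaking bonds in the imaginary mode, C9-C1 makes up 64%.

Which distance does the new bond reach? The path ends with a C9-C1 distance of 1.55 Å at the product end of the path. The optimised saddle point has a C9-C1 distance of 1.79 Å at the transition state, and the forecast of 2.25 Å for C9-C1 was 0.46 Å too long.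

And the bond that breaks? It sets out from an N5-C7 distance of 1.47 Å at the reactant end of the path. The saddle point shows an N5-C7 distance of 1.65 Å at the transition state. The forecast of 1.95 Å for N5-C7 was 0.30 Å too long.

How far has each bond come on its way? The charges are IAO charges and the bond orders are of Wiberg's kind, in the IAO basis, at B3LYP-D3(BJ)/def2-SVP. The saddle point carries a bond order of 0.68 for C9-C1 at the transition state and a bond order of 0.74 for N5-C7. Around C2 stand a bond order of 1.24 for C2-N5 and a bond order of 1.22 for C9-C2. On the allyl side stand a bond order of 1.22 for C7-C3 and a bond order of 1.31 for C3-C1. C9-C1 stands at 69% of its change in bond order, and N5-C7 stands at 24% of its change in bond order. C9-C1 is further along than N5-C7 at the transition state. Bond making and bond breaking are thus further out of step than in the forecast, which put them at about the same stage. The two forming and breaking bonds have made 47% of their change in bond order on average at the transition state, with a synchronicity of 0.51 at the transition state. The blind forecast that the transition state would be central holds: the transition state is central.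

What remains is the energy of the step and the height of its climb. Energies are given in free energy (low modes after Grimme, 1 M) at ωB97M-V/def2-TZVP//B3LYP-D3(BJ)/def2-SVP in the gas phase, unless something else is named, and a barrier is counted from the reactant at its lowest located minimum. For the step as a whole, the calculation has a -9.8 kcal/mol reaction energy in free energy (low modes after Grimme, 1 M) between the separate, relaxed molecules of the two sides at ωB97M-V/def2-TZVP//B3LYP-D3(BJ)/def2-SVP in the gas phase. The climb to the saddle point comes next. Keeping the structures of the saddle point and of the minima on both sides as B3LYP-D3(BJ)/def2-SVP gave them, the barrier in free energy (low modes after Grimme, 1 M) above the reactant at its lowest located minimum in the gas phase is 30.0 kcal/mol at B3LYP-D3(BJ)/def2-SVP, 32.2 kcal/mol at M06-2X/6-311+G(d,p), 33.8 kcal/mol at M06-2X/def2-TZVP, 32.8 kcal/mol at ωB97X-D/def2-SVP and 34.5 kcal/mol at ωB97M-V/def2-TZVP. The blind forecast of 27.0 kcal/mol for the barrier in free energy (low modes after Grimme, 1 M) above the reactant at its lowest located minimum at ωB97M-V/def2-TZVP//B3LYP-D3(BJ)/def2-SVP in the gas phase was 7.5 kcal/mol too low.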